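How high is the barrier of this step, and how far does it differ from one set of surroundings to another?

Let us begin with the groups on the reacting atoms, as they stand in the labelled reaction `CC(=O)c1ccc([C:1](=[O:7])/[CH:9]=[C:2](/C)[O:6][SiH3:3])cc1>>CC(=O)c1ccc(/[C:1]([O:7][SiH3:3])=[CH:9]/[C:2](C)=[O:6])cc1`. On the left, C1 carries a benzene ring and a double bond to O7, so C1 is a ketone carbon. The ring bears an acetyl group para to C1; that acetyl group is drawn alike on both sides, and none of its atoms has a label. Next to C1 stands C9, a carbon with one hydrogen, and C9 is joined by a double bond to C2. C2 carries a methyl group and O6, and O6 carries the silyl group, whose silicon is Si3, with three hydrogens on it. The chain of labelled atoms therefore reads O7, C1, C9, C2, O6, with Si3 attached at the O6 end.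

Now read the right side. Si3 sits on O7, and O7 is joined to C1 by a single bond. C1 has a double bond to C9, and C2 has a double bond to O6, next to its methyl group. The two ends of the chain have exchanged roles: on the left the carbon with the methyl group belongs to the silyl enol ether, and on the right the carbon with the benzene ring does. So the step carries the silyl group from one oxygen of the chain to the other, and the single and double bonds along the chain swap places.

How high is that transfer? Each number in a solvent rests on single points at the gas-phase geometries, in electronic energy at B3LYP-D3(BJ)/def2-SVP, and is set against the gas phase; the barrier is counted from the minimum at the reactant end of the path; up to 0.5 kcal/mol counts as about the same. For the passage of Si3 from O6 to O7, the calculation finds a barrier of 4.5 kcal/mol in the gas phase. In the conductor-like model acetonitrile lowers the barrier by 1.3 kcal/mol and toluene lowers it by 0.7 kcal/mol. In SMD acetonitrile lowers the barrier by 1.5 kcal/mol and toluene lowers it by 0.7 kcal/mol. The conductor-like model and SMD lie within 0.5 kcal/mol of each other in the barrier, for each solvent. By charge is meant the IAO charge. The labelled atoms are C1, C9 and C2 inside the chain, O7 and O6 at its ends, and Si3 of the silyl group; at them O7-Si3 forms, O6-Si3 breaks, C1-C9 and C2-O6 each rise to a double bond, and O7-C1 and C9-C2 each drop to a single bond. Signs aside, the labelled atoms bear about as much charge at the transition state as at the reactant end of the path. In every 100 steps computed alike whose labelled atoms bear about as much charge, signs aside, at the transition state, acetonitrile in the conductor-like model lowers the barrier in 46, raises it in 18 and leaves it about the same in 36: this step belongs to the 46 with the lower barrier; in SMD acetonitrile lowers this step's barrier.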